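Start with what is drawn. The dipole `[O-:4][N+:2]#[C:1]c1cccc(Cl)c1` carries a chlorophenyl ring on C1, with the chlorine meta to the reacting group; C1 is tied to N2, and N2 bears O4. The alkene `[CH2:6]=[CH:9]SC` has a methylthio group on C9 and a bare methylene end at C6. In the product `CS[C@@H:9]1[CH2:6][C:1](c2cccc(Cl)c2)=[N:2][O:4]1` the new bond C1-C6 forms and the new bond O4-C9 forms, so the sulfur group ends up on the ring carbon next to oxygen. The ring of the product has five members.

The forecaster reasoned that the sulfur group would make the alkene a good partner for the dipole, and it thought the meta chlorine would help that pairing a little. On that reasoning it expected the usual easy climb of this kind of ring closure, somewhat eased by sulfur. For the energy released, the forecaster argued that two pi bonds would be traded for two sigma bonds. It expected some of that gain to be paid back through lost conjugation with the aryl ring (a mistake, since that ring stays conjugated with the C1-N2 double bond in the product) and the cost of closing a small ring.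

Before any energy, the convention: the level is ωB97M-V/def2-TZVP//B3LYP-D3(BJ)/def2-SVP in the gas phase and the energies are given in electronic energy, unless something else is named; a barrier is counted from the separated molecules. For this saddle point the calculation finds a barrier of 10.8 kcal/mol in electronic energy above the separated molecules at ωB97M-V/def2-TZVP//B3LYP-D3(BJ)/def2-SVP in the gas phase. On the height of the climb, the blind forecast of 12.0 kcal/mol for the barrier in electronic energy above the separated molecules at ωB97M-V/def2-TZVP//B3LYP-D3(BJ)/def2-SVP in the gas phase was 1.2 kcal/mol too high, which counts as a hit. The other side of the step shows a reaction energy in electronic energy between the separate, relaxed molecules of the two sides at ωB97M-V/def2-TZVP//B3LYP-D3(BJ)/def2-SVP in the gas phase that comes to -52.2 kcal/mol. The blind forecast of -44.0 kcal/mol for the reaction energy in electronic energy between the separate, relaxed molecules of the two sides at ωB97M-V/def2-TZVP//B3LYP-D3(BJ)/def2-SVP in the gas phase was 8.2 kcal/mol too high.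

The same saddle point can be quoted in other kinds of energy. As a start, going from electronic energy to electronic energy with zero-point energy at B3LYP-D3(BJ)/def2-SVP in the gas phase moves the barrier, counted from the separated molecules, by 0.9 kcal/mol, which counts as about the same. Next, going from electronic energy to enthalpy at B3LYP-D3(BJ)/def2-SVP in the gas phase moves the barrier, counted from the separated molecules, by 0.4 kcal/mol, which counts as about the same. Then comes the thermal step: going from electronic energy to free energy (harmonic, 1 atm) at B3LYP-D3(BJ)/def2-SVP in the gas phase raises the barrier, counted from the separated molecules, by 13.7 kcal/mol. With the soft vibrations handled separately, going from electronic energy to free energy (low modes after Grimme, 1 atm) at B3LYP-D3(BJ)/def2-SVP in the gas phase raises the barrier, counted from the separated molecules, by 14.5 kcal/mol. The standard state names the pressure or concentration at which each species is counted, and for dissolved species the convention is one mole per litre. Quoted that way, the step has a barrier of 22.6 kcal/mol in free energy (harmonic, 1 M) above the separated molecules at ωB97M-V/def2-TZVP//B3LYP-D3(BJ)/def2-SVP in the gas phase.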